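`CO[CH2:1][C@H:2](C=O)[O:4][C:5](SC)=[S:8]`

I start with what is drawn. C1 carries the methoxy group and H1. Its neighbour C2 carries the aldehyde group and O4. O4 is bonded to C5, which bears the sulfur-bound methyl group and the doubly bonded sulfur S8. That gives me the step: `CO[CH2:1][C@H:2](C=O)[O:4][C:5](SC)=[S:8]>>CO/[CH:1]=[CH:2]/C=O.CS[C:5](=[O:4])[SH:8]`.

The step drawn here, read from left to right, is a Chugaev elimination.

I read off the changes. The H1-S8 bond forms and the H1-C1 bond breaks. C2-O4 breaks as well. C1-C2 rises to a double bond, O4-C5 rises to a double bond, and C5-S8 drops to a single bond. At the transition state the reacting atoms form a ring of six atoms.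

How high is the climb? The forecaster judged that breaking the strong carbon-oxygen bond would dominate the cost. It reasoned that S8 would be a soft, weakly basic acceptor. The aldehyde should conjugate with the new double bond. The methoxy group should donate into it too. That conjugation should partly develop at the transition state and should bring the barrier below that of a simple alkyl xanthate. The forecaster reasoned that the two new pi bonds would offset the two lost sigma bonds. It expected the conjugated alkene and the thiol form of the leaving group to tip the balance downhill.

Now I fix my terms: here the level is ωB97M-V/def2-TZVP//B3LYP-D3(BJ)/def2-SVP in the gas phase, energies are told in electronic energy and a barrier is measured from the reactant at its lowest located minimum, save where something else is named. The calculation gives a barrier that comes to 46.4 kcal/mol in electronic energy above the reactant at its lowest located minimum at ωB97M-V/def2-TZVP//B3LYP-D3(BJ)/def2-SVP in the gas phase. The blind forecast of 33.0 kcal/mol for the barrier in electronic energy above the reactant at its lowest located minimum at ωB97M-V/def2-TZVP//B3LYP-D3(BJ)/def2-SVP in the gas phase was 13.4 kcal/mol too low.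

I climb the ladder of energies, beginning with the vibrations. The first rung is a barrier that comes to 43.0 kcal/mol in electronic energy with zero-point energy above the reactant at its lowest located minimum at ωB97M-V/def2-TZVP//B3LYP-D3(BJ)/def2-SVP in the gas phase. The rung after that is a barrier that comes to 43.0 kcal/mol in enthalpy above the reactant at its lowest located minimum at ωB97M-V/def2-TZVP//B3LYP-D3(BJ)/def2-SVP in the gas phase. Then I reach a barrier that comes to 43.4 kcal/mol in free energy (harmonic, 1 atm) above the reactant at its lowest located minimum at ωB97M-V/def2-TZVP//B3LYP-D3(BJ)/def2-SVP in the gas phase. Switching the standard state gives a barrier that comes to 43.4 kcal/mol in free energy (harmonic, 1 M) above the reactant at its lowest located minimum at ωB97M-V/def2-TZVP//B3LYP-D3(BJ)/def2-SVP in the gas phase.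

The treatment of low modes after Grimme gives each vibration an entropy between that of a harmonic oscillator and that of a free rotor, closer to the rotor the softer the vibration, while zero-point energy and enthalpy stay harmonic. Applied to this saddle point, that treatment yields a barrier that comes to 43.2 kcal/mol in free energy (low modes after Grimme, 1 atm) above the reactant at its lowest located minimum at ωB97M-V/def2-TZVP//B3LYP-D3(BJ)/def2-SVP in the gas phase. I close the ladder with a barrier that comes to 43.2 kcal/mol in free energy (low modes after Grimme, 1 M) above the reactant at its lowest located minimum at ωB97M-V/def2-TZVP//B3LYP-D3(BJ)/def2-SVP in the gas phase.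

Where does the count start? I move the zero and write down a barrier that comes to 45.2 kcal/mol in electronic energy above the minimum at the reactant end of the path at ωB97M-V/def2-TZVP//B3LYP-D3(BJ)/def2-SVP in the gas phase.

Now I turn to where the step leads. The path closes with a reaction energy that comes to -7.6 kcal/mol in electronic energy between the minima at the two ends of the path at ωB97M-V/def2-TZVP//B3LYP-D3(BJ)/def2-SVP in the gas phase. I set beside it a reaction energy that comes to -9.9 kcal/mol in electronic energy between the minima at the two ends of the path at B3LYP-D3(BJ)/def2-SVP in the gas phase. I finish with a reaction energy that comes to -1.6 kcal/mol in electronic energy between the separate, relaxed molecules of the two sides at ωB97M-V/def2-TZVP//B3LYP-D3(BJ)/def2-SVP in the gas phase. The blind forecast of -5.0 kcal/mol for the reaction energy in electronic energy between the separate, relaxed molecules of the two sides at ωB97M-V/def2-TZVP//B3LYP-D3(BJ)/def2-SVP in the gas phase was 3.4 kcal/mol too low.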